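Look at what surrounds the reacting atoms in this reaction: `C[C:9](/[CH:6]=[N:5]/c1ccc(-c2ccco2)cc1)=[N+:1]=[N-:4]>>C[c:9]1[cH:6][n:5](-c2ccc(-c3ccco3)cc2)[n:4][n:1]1`. As drawn, from left to right, this step is a ring closure of an alpha-diazoimine to a 1,2,3-triazole. What do you find on C9 in the reactant? It carries a methyl group, it is double-bonded to N1 of the diazo group, and its third neighbour is C6. N1 bears the formal positive charge, and the terminal nitrogen N4 bears the formal negative one. And the imine next door? C6 carries one hydrogen and is double-bonded to N5. N5 has one further substituent, an aryl group: a benzene ring with a furan ring para to N5, joined through the furan carbon next to its oxygen. In the reactant the chain is open, with N1 as the sole neighbour of N4 and no bond between N4 and N5. Which atoms meet? The terminal nitrogen N4 and the imine nitrogen N5: N5-N4 is the one new bond, and it closes C9, C6, N5, N4 and N1 into a five-membered ring. What does that ring contain? You count two carbons, C6 and C9, and three nitrogens in a row, N1, N4 and N5, with N4 in the middle. Write the product as a Kekulé structure and you can follow the rest of the drawing: C6-C9 rises to a double bond, and N5-C6 and C9-N1 drop to single bonds. And the formal charges? The product is drawn with none. All barriers rest on electronic energies from B3LYP-D3(BJ)/def2-SVP; the structures are the gas-phase ones throughout, and a solvent model is laid on them in single-point calculations; every barrier is taken from the minimum at the reactant end of the path. This step's barrier stands at 6.6 kcal/mol in the gas phase and at 7.4 kcal/mol in a conductor-like polarizable continuum model of acetonitrile, and the shift is +0.8 kcal/mol. Taking the 39 counted steps of the class together, the shift of the barrier has +0.8 kcal/mol as its median and +0.7 kcal/mol to +1.0 kcal/mol as the span of eight in ten; this step is one of the counted; it lies within that span. Turning to a further step of this class, to get the barrier in the conductor-like model of acetonitrile, add 0.8 kcal/mol to the one in the gas phase, the margin being 0.2 kcal/mol, the farthest that the span runs from its median; the margin is as wide as the shift scatters in the class and says nothing of a model's accuracy. For the step at hand, 6.6 kcal/mol plus 0.8 kcal/mol gives 7.4 kcal/mol, the very value computed in the conductor-like model of acetonitrile, to the tenth; had nothing been added, 0.8 kcal/mol would lie between the two.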